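The case begins with the groups on the reacting atoms, as drawn. In `CC[N+:4](=[CH2:5])[O-:3]` the nitrogen N4 carries an ethyl group and the formally negative oxygen O3, and its double bond runs to C5, a methylene end. In `C[C:8](C)=[CH:2]C(F)F` the double bond joins C8, which bears two methyl groups, to C2, which bears one hydrogen and a difluoromethyl group. The product is `CC[N:4]1[CH2:5][C@@H:2](C(F)F)[C:8](C)(C)[O:3]1`, where N4, C5, C2, C8 and O3 make up a ring of five atoms. Read from these structures, two bonds form: C5-C2 and O3-C8. The carbon with the difluoromethyl group thus bonds to the methylene end, and the carbon with the two methyl groups bonds to the oxygen. C5-N4 drops to a single bond, and C2-C8 drops to a single bond.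

As drawn, from left to right, this step is a 1,3-dipolar cycloaddition of a nitrone to an alkene.

The saddle point of this step and the minima on both sides were optimised at B3LYP-D3(BJ)/def2-SVP, and ωB97X-D/def2-SVP and ωB97M-V/def2-TZVP are single points on those geometries. At the saddle point the reacting atoms form a ring of five atoms, and this transition state is endo, the difluoromethyl group being the reference group. The discussion concerns these three levels and this one saddle point alone, and it offers no ranking of them. Two questions stay open. What does each single-point level do to the barrier? And how high is the barrier at each level?

Throughout, energies are given in electronic energy at B3LYP-D3(BJ)/def2-SVP in the gas phase and a barrier is counted from the separated molecules, unless something else is named. Consider the shifts ahead of the barriers themselves. In the first single-point calculation, with B3LYP-D3(BJ)/def2-SVP as the reference, ωB97X-D/def2-SVP//B3LYP-D3(BJ)/def2-SVP gives a barrier, counted from the separated molecules, that is 2.6 kcal/mol higher, in electronic energy in the gas phase. In the second, with B3LYP-D3(BJ)/def2-SVP as the reference, ωB97M-V/def2-TZVP//B3LYP-D3(BJ)/def2-SVP gives a barrier, counted from the separated molecules, that is 7.4 kcal/mol higher, in electronic energy in the gas phase.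

Now the barriers themselves, in the same order of levels. The optimised saddle point carries a 2.6 kcal/mol barrier at B3LYP-D3(BJ)/def2-SVP in the gas phase, in electronic energy, above the separated molecules. The first single point then gives a 5.2 kcal/mol barrier at ωB97X-D/def2-SVP//B3LYP-D3(BJ)/def2-SVP in the gas phase, in electronic energy, above the separated molecules. The second yields a 10.0 kcal/mol barrier at ωB97M-V/def2-TZVP//B3LYP-D3(BJ)/def2-SVP in the gas phase, in electronic energy, above the separated molecules.

One further question concerns the two sides of the step: what energy separates them? For the reaction as a whole, the calculation arrives at a -33.9 kcal/mol reaction energy at B3LYP-D3(BJ)/def2-SVP in the gas phase, in electronic energy, between the separate, relaxed molecules of the two sides. Beside it stands a -41.0 kcal/mol reaction energy at ωB97X-D/def2-SVP//B3LYP-D3(BJ)/def2-SVP in the gas phase, in electronic energy, between the separate, relaxed molecules of the two sides. The last of the three is a -36.8 kcal/mol reaction energy at ωB97M-V/def2-TZVP//B3LYP-D3(BJ)/def2-SVP in the gas phase, in electronic energy, between the separate, relaxed molecules of the two sides.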